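How high is the barrier in `CO/[CH:6]=[CH:9]/[CH:3]=[CH2:8].Clc1ccccc1[CH:5]=[O:4]>>CO[C@H:6]1[CH:9]=[CH:3][CH2:8][C@@H:5](c2ccccc2Cl)[O:4]1`, and what does its transition state look like?

Let us go through it slowly, and keep what somebody expected apart from what was computed. The forecaster's first thought on seeing the structures was that the methoxy group on C6 should donate strongly into the diene, and that C8 should be the most nucleophilic site.

As drawn, from left to right, this step is a hetero-Diels-Alder reaction of a diene with a heterodienophile.

Partner A is `[CH2:8]=[CH:3]/[CH:9]=[CH:6]/OC`, which bears C3, C6, C8 and C9, and partner B is `[O:4]=[CH:5]c1ccccc1Cl`, which bears O4 and C5.

Now read the drawing with me. C8-C5 forms and C6-O4 forms, and a six-membered ring closes. In that ring C3-C9 rises to a double bond, while C8-C3 and C9-C6 drop to single bonds. C5-O4 drops to a single bond as well.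

With that in view, let us follow the forecaster's reasoning. The forecaster expected the carbonyl carbon C5 to be the electrophilic site, with the ortho chlorine making it more so. It reasoned that the carbonyl oxygen would be a poor partner for C6. The forecaster thought that C6 would be the least nucleophilic end of the diene. The forecaster pictured C8-C5 as advanced at the transition state and expected C6-O4 to stay long. It judged the transition state to be central overall because one bond would be far along and the other barely started.

The barrier got its own line of thought. The forecaster reasoned that nothing but the intrinsic polarity of the carbonyl would activate it. It expected a thermal reaction of a simple aldehyde to be sluggish. The forecaster argued that a barrier in free energy would also have to absorb the lost translational and rotational freedom of two combining molecules. The forecaster inferred its figure from an electron-rich diene meeting an unactivated aldehyde.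

Now we can turn to the calculation, beginning with the geometry. It follows the endo approach, and at the transition state the reacting atoms form a ring of six atoms.

The optimised structure has a C8-C5 distance of 2.00 Å at the transition state. The forecast of 2.05 Å for C8-C5 was 0.05 Å too long, which counts as a hit. The finished bond stands at a C8-C5 distance of 1.54 Å at the product end of the path.

Next, look at the oxygen end, where the saddle point has a C6-O4 distance of 2.09 Å at the transition state. The forecast of 2.45 Å for C6-O4 was 0.36 Å too long. The product has a C6-O4 distance of 1.41 Å at the product end of the path.

Lengths are one measure, and bond orders are another. To be clear about the terms, by bond order is meant the Wiberg bond order in the IAO basis, by charge the IAO charge, at B3LYP-D3(BJ)/def2-SVP. At the saddle point we find a bond order of 0.50 for C8-C5 at the transition state, beside a bond order of 0.29 for C6-O4. The ring skeleton of partner A shows a bond order of 1.48 for C3-C9, a bond order of 1.35 for C8-C3 and a bond order of 1.35 for C9-C6. The carbonyl of partner B has a bond order of 1.39 for C5-O4.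

How far has each new bond come? C8-C5 has made 50% of its change in bond order, and C6-O4 has made 29% of its change in bond order. The two forming bonds have made 40% of their change in bond order on average. The path has a single stage. The blind forecast that the transition state would be central does not hold: the saddle point is early.

Charge moves between the partners as well. Partner A has given up 0.30 e of charge at the transition state, and partner B has taken up 0.30 e of charge at the transition state.

That brings us to the height. Energies are given in free energy (low modes after Grimme, 1 atm) at ωB97M-V/def2-TZVP//B3LYP-D3(BJ)/def2-SVP in the gas phase and a barrier is counted from the separated molecules, unless something else is named. The step as drawn has a reaction energy of -6.6 kcal/mol between the separate, relaxed molecules of the two sides, in free energy (low modes after Grimme, 1 atm) at ωB97M-V/def2-TZVP//B3LYP-D3(BJ)/def2-SVP in the gas phase.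

Reaching the saddle point means reshaping both partners. The electronic distortion energy of partner B at B3LYP-D3(BJ)/def2-SVP in the gas phase, 14.4 kcal/mol, is smaller than that of partner A, 27.8 kcal/mol. The 27.8 kcal/mol of electronic energy to distort partner A, the 14.4 kcal/mol of electronic energy to distort partner B and the electronic interaction energy of -30.7 kcal/mol between them add up to the barrier of 11.5 kcal/mol in electronic energy above the separated molecules at B3LYP-D3(BJ)/def2-SVP in the gas phase.

The climb that you asked about comes out as a barrier that comes to 31.8 kcal/mol above the separated molecules, in free energy (low modes after Grimme, 1 atm) at ωB97M-V/def2-TZVP//B3LYP-D3(BJ)/def2-SVP in the gas phase. The blind forecast of 31.0 kcal/mol for the barrier in free energy (low modes after Grimme, 1 atm) above the separated molecules at ωB97M-V/def2-TZVP//B3LYP-D3(BJ)/def2-SVP in the gas phase was 0.8 kcal/mol too low, which counts as a hit.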